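Suppose you are the forecaster: you have the structures, the bonds that change, the level and the medium, and you have no number of the calculation at all. Here is what you see: `C[CH:8]=[C:9]=O.FC(F)(F)C=[C:6]=[O:1]>>C[C@@H:8]1[C:9](=O)[O:1]/[C:6]1=C/C(F)(F)F`. The step drawn here, read from left to right, is a [2+2] cycloaddition of two ketenes to a 4-alkylidene beta-lactone (the diketene type). Partner A is `C[CH:8]=[C:9]=O`, which bears C8 and C9, and partner B is `[O:1]=[C:6]=CC(F)(F)F`, which bears O1 and C6.

What can you read off the drawing? C8 bears the methyl group, and C9 bears the oxygen of partner A. In partner B, O1 sits on C6, and C6 is double bonded to the carbon that carries the trifluoromethyl group. Two new bonds form, C8-C6 and C9-O1. C8-C9 drops to a single bond, and so does C6-O1. The product holds a four-membered ring with an exocyclic double bond.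

Now the reasoning. The forecaster reasoned that the methyl group on C8 should raise the electron density at that carbon and make partner A the nucleophile. It reasoned that the trifluoromethyl group near C6 should make C6 more electrophilic. The forecaster expected C8 to attack C6, and it reasoned that the closure through O1 should trail behind. The forecaster argued that this match of partners should lower the barrier relative to an unsubstituted ketene pair. One would then expect C8-C6 to be well developed and C9-O1 to be still long and weakly developed. The forecaster pictured a transition state that would be neither reactant-like nor product-like but intermediate. It guessed a barrier, both lengths and that overall position.

So turn to the calculation, and take the geometry to begin with. Where do the two forming bonds stand? The optimised structure has C8-C6 at 1.64 Å at the transition state. The forecast of 2.05 Å for C8-C6 is 0.41 Å longer than the calculated value. The other forming bond comes in with C9-O1 at 2.39 Å. The forecast of 2.55 Å for C9-O1 is 0.16 Å longer than the calculated value. What do these two bonds measure in the finished ring? For scale, the calculation has C8-C6 at 1.52 Å at the product end of the path and C9-O1 at 1.40 Å.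

Lengths are one ruler, and you have a second one. By bond order is meant the Wiberg bond order in the IAO basis, by charge the IAO charge, at B3LYP-D3(BJ)/def2-SVP. The forming bonds carry a C8-C6 bond order of 0.73 at the transition state and a C9-O1 bond order of 0.12. The old double bonds of the two ketenes stand at a C8-C9 bond order of 1.18 and a C6-O1 bond order of 1.49. How far has each new bond come? C8-C6 has made 74% of its change in bond order, and C9-O1 has made 13% of its change in bond order. Along the path C9-O1 lags behind C8-C6, and along the path the bonds change in one stage. Now put the two new bonds on one scale: the two forming bonds have made 44% of their change in bond order on average at the transition state. And the position of the whole structure on the path? The blind forecast that the transition state would be central holds: the transition state is central.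

Which way does charge move between the molecules? Partner A has given up 0.57 e of charge at the transition state, and partner B has taken up 0.57 e of charge at the transition state. Next, look at the frontier orbitals: the gap from the HOMO of partner A to the LUMO of partner B at B3LYP-D3(BJ)/def2-SVP, 4.2 eV, is smaller than the gap from the HOMO of partner B to the LUMO of partner A at B3LYP-D3(BJ)/def2-SVP, 6.6 eV.

That leaves the energy, and you need its terms before any figure. Barriers are counted from the separated molecules; unless something else is named they are given in electronic energy, in the gas phase, at ωB97M-V/def2-TZVP//B3LYP-D3(BJ)/def2-SVP. What does it cost to bend the two molecules into shape? The electronic distortion energy of partner B at B3LYP-D3(BJ)/def2-SVP in the gas phase, 35.0 kcal/mol, is larger than that of partner A, 14.7 kcal/mol. On the other side of the ledger stands an electronic interaction energy of -39.3 kcal/mol between the two distorted partners at the transition state at B3LYP-D3(BJ)/def2-SVP in the gas phase. And the step as a whole? The calculation arrives at a reaction energy in electronic energy between the separate, relaxed molecules of the two sides at ωB97M-V/def2-TZVP//B3LYP-D3(BJ)/def2-SVP in the gas phase that comes to -32.1 kcal/mol.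

Last comes the question the forecaster opened with: how high is the climb? One figure is a barrier in electronic energy above the separated molecules at B3LYP-D3(BJ)/def2-SVP in the gas phase that comes to 10.5 kcal/mol. The reference figure is a barrier in electronic energy above the separated molecules at ωB97M-V/def2-TZVP//B3LYP-D3(BJ)/def2-SVP in the gas phase that comes to 11.0 kcal/mol. The blind forecast of 21.0 kcal/mol for the barrier in electronic energy above the separated molecules at ωB97M-V/def2-TZVP//B3LYP-D3(BJ)/def2-SVP in the gas phase lies 10.0 kcal/mol over the calculated value.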